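I start with what is drawn: `Br[C:5]([CH:2]=[CH2:9])=[CH2:6].CO/[CH:1]=[CH:3]/C#N>>CO[C@H:1]1[CH2:9][CH:2]=[C:5](Br)[CH2:6][C@@H:3]1C#N`. That is the bromo member. Its diene is `[CH2:9]=[CH:2][C:5](=[CH2:6])Br` and its dienophile is `CO/[CH:1]=[CH:3]/C#N`. On the dienophile, C1 bears a methoxy group and C3 bears a cyano group. Both carbons gain a new bond, so both groups sit directly on reacting atoms. On the diene, C5 bears the bromine. The other member puts a methyl group there, and its diene is `[CH2:9]=[CH:2][C:5](=[CH2:6])C`. The dienophile is unchanged. That one group is the whole change. Where does it sit? C5 is on neither forming bond. It stands next to C6, one diene terminus. C9 is the other terminus, with C2 between it and C5. I read two forming bonds off the drawing: C9-C1 and C6-C3. The product ring has six carbons. C2-C5 rises to a double bond, and C1-C3, C2-C9 and C5-C6 drop to single bonds.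

What would the swap do? From the structures one would expect a methyl group on C5 to act as a clean donor and to lift the diene's frontier orbital. The forecaster reasoned that bromine's lone pair would donate weakly and that its inductive pull would largely cancel that. It reasoned that the methoxy group on C1 would blunt the pull of the cyano group, so the reaction should respond to how good a donor the diene would be. The forecaster expected the methyl member to have the lower barrier and named a size for the gap.

The level is ωB97M-V/def2-TZVP//B3LYP-D3(BJ)/def2-SVP in the gas phase, the energies are given in electronic energy and a barrier is counted from the separated molecules, unless something else is named. The blind forecast that the methyl member would have the lower barrier does not hold: the barrier in electronic energy above the separated molecules at ωB97M-V/def2-TZVP//B3LYP-D3(BJ)/def2-SVP in the gas phase for the methyl member, 27.8 kcal/mol, is higher than that for the bromo member, 26.0 kcal/mol. For the size of the gap, the blind forecast of 2.0 kcal/mol for the gap by which the methyl member would lie below the other, both barriers taken in electronic energy above the separated molecules at ωB97M-V/def2-TZVP//B3LYP-D3(BJ)/def2-SVP in the gas phase, came out 3.8 kcal/mol too large. From one member to the other, the barrier in electronic energy above the separated molecules at ωB97M-V/def2-TZVP//B3LYP-D3(BJ)/def2-SVP in the gas phase of the bromo member lies 1.8 kcal/mol below that of the methyl member.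

Next come the two transition states, one bond at a time. The varied group sits next to C6. The bond I ask about now is C6-C3. C6-C3 at the transition state of the methyl member, 2.28 Å, is longer than that bond at the transition state of the bromo member, 2.19 Å. Lengths are one measure, and bond orders are another. Bond orders are Wiberg bond orders in the IAO basis, at B3LYP-D3(BJ)/def2-SVP. For this bond, the share of its change in bond order that C6-C3 has made at the transition state of the methyl member, 36%, and that at the transition state of the bromo member, 39%, are about the same.

Then I turn to C9-C1, at the other terminus. C9-C1 at the transition state of the methyl member, 2.15 Å, is shorter than that bond at the transition state of the bromo member, 2.28 Å. The share of its change in bond order that C9-C1 has made at the transition state of the bromo member, 35%, is smaller than that at the transition state of the methyl member, 42%.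

Now I hold each member on its own. C9-C1 at the transition state of the methyl member, 2.15 Å, is shorter than C6-C3, 2.28 Å. C6-C3 at the transition state of the bromo member, 2.19 Å, is shorter than C9-C1, 2.28 Å. Where do these structures stand on the path? The transition state is early in both members. And where does the step end? The reaction energy in electronic energy between the separate, relaxed molecules of the two sides at ωB97M-V/def2-TZVP//B3LYP-D3(BJ)/def2-SVP in the gas phase for the methyl member, -41.5 kcal/mol, and that for the bromo member, -42.0 kcal/mol, are about the same. One more look at the barriers: the barrier in electronic energy above the separated molecules at B3LYP-D3(BJ)/def2-SVP in the gas phase for the bromo member, 19.9 kcal/mol, is lower than that for the methyl member, 21.0 kcal/mol.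

Does the C9-C1 distance at the transition state go along with the barrier here?

In this pair the lower barrier in electronic energy above the separated molecules at ωB97M-V/def2-TZVP//B3LYP-D3(BJ)/def2-SVP in the gas phase goes with the longer C9-C1 distance at the transition state.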